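The ring of atoms in which the bonds change is the place to begin, and it can be found in the reaction as drawn: `Br[C:1]#[N+:4][O-:5].C[C:7](c1ncco1)=[S:3]>>C[C@:7]1(c2ncco2)[O:5][N:4]=[C:1](Br)[S:3]1`. The step drawn here, read from left to right, is a 1,3-dipolar cycloaddition of a nitrile oxide to a thiocarbonyl group.

Which atoms make up that ring? At the saddle point the reacting atoms form a ring of five: C1, N4, O5, C7 and S3. Three of them, C1, N4 and O5, come from one molecule; the other two, C7 and S3, come from its partner.

What does the three-atom unit look like? It is the nitrile oxide `[O-:5][N+:4]#[C:1]Br`, a linear chain as drawn. C1 is joined to N4 by a triple bond, N4 carries a positive formal charge, and O5, bound to N4, carries a negative one.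

And the partner? It is the thiocarbonyl compound `C[C:7](=[S:3])c1ncco1`, in which C7 is joined to S3 by a double bond.

Which bonds form? Two, one at each end of the chain: C1-S3 forms between the carbon of the nitrile oxide and the sulfur, and O5-C7 forms between its oxygen and the thiocarbonyl carbon.

Which drawn bonds change in the same step? C1-N4 drops to a double bond, and S3-C7 drops to a single bond. No bond breaks outright, and the two molecules become one. The formal charges on N4 and O5 are gone in the product.

What does the product `C[C@:7]1(c2ncco2)[O:5][N:4]=[C:1](Br)[S:3]1` look like? Its ring runs from C7 through O5, N4 and C1 to S3 and back to C7. N4 is bound to O5 by a single bond and to C1 by a double bond.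

What else sits at the reacting atoms? C1 bears a bromine atom, in the nitrile oxide and in the product alike. C7 bears a methyl group and an oxazole ring, and it is joined to that ring through the ring carbon that stands between the ring oxygen and the ring nitrogen. In the product C7 is bound to four different neighbours, and it is drawn with one configuration. N4, O5 and S3 bear no further groups.

A bond's progress is the share made of its change in Wiberg bond order from end to end of the path; the energies, electronic, in the gas phase, at B3LYP-D3(BJ)/def2-SVP, count from the complex of the two partners. This step's barrier is 6.1 kcal/mol and its reaction energy -31.9 kcal/mol. The saddle point has C1-S3 at 2.43 Å (bond order 0.27) and O5-C7 at 2.56 Å (bond order 0.13). There the two forming bonds have come 20% of their way on the mean; in its class, 64 steps computed alike, the median is 23% and eight of ten lie between 18% and 24%: this step lies inside that span. These steps split at their median reaction energy, -35.4 kcal/mol: the more downhill half has its saddle points at a median of 20%, the other half at 24%: in this class the bonds have come less far at the saddle points of the more downhill steps; this step is of the less downhill half. Beside two other classes computed alike, from the most downhill on, each with its median reaction energy and the median of how far the bonds have come at its saddle points: this step's class, 64 steps: -35.4 kcal/mol, 23%; a concerted [3,3] rearrangement of an O-allylic thiono compound to the S-allylic thiolo compound, 38 steps: -10.3 kcal/mol, 43%; a [2+2] cycloreversion of a beta-lactam to an alkene and an isocyanate, 36 steps: +13.8 kcal/mol, 66%. In this step's class the bonds have come within 5 points of the class's median in eight of ten or more of the steps: so much to allow for on a next step of the class; less far the more downhill that next step is. On the same geometries the more reliable ωB97M-V/def2-TZVP gives this step a reaction energy of -43.9 kcal/mol. At ωB97M-V/def2-TZVP the median reaction energy for this step's class would be about -45 kcal/mol in place of -35.4 kcal/mol.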